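A: Read the drawn structures. The methyl member is `[H]/N=[C:2](\[O:6]N)[N:3](C)[CH3:8]`, the amino member `[H]/N=[C:2](\[O:6]N)[N:3](N)[CH3:8]`. In both, C2 carries an imine nitrogen, the oxygen O6 with its amino group, and N3. N3 carries the methyl carbon C8 and one further group.

B: And that further group is the one change?

A: It is. A methyl group in one member, an amino group in the other. It sits directly on N3, an atom that gives up a bond.

B: Which bonds change?

A: Written out for the methyl member: `[H]/N=[C:2](\[O:6]N)[N:3](C)[CH3:8]>>C[N:3]=[C:2]=N.N[O:6][CH3:8]`. C8-O6 forms, C8-N3 breaks, C2-O6 breaks. The reacting atoms make a ring of four atoms at the saddle point.

B: What would one expect from the structures alone?

A: The forecaster pictured N3 as the leaving group for C8. It reasoned that a methyl group on N3 should feed electron density into it and should bind C8 more firmly. The forecaster argued that an amino nitrogen would pull inductively and would ease the build-up of charge on N3. It thought that repulsion between the neighbouring lone pairs would raise the reactant. It reasoned that the amino lone pair could lean into the cumulated product system. The forecaster judged each effect to be slight, and it expected them to point one way, toward the amino member.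

B: Then the conventions before any energy.

A: For what follows, barriers are counted from the reactant as the data set optimised it on its own; unless something else is named they are given in electronic energy, in the gas phase, at B3LYP-D3/TZVP. The energies are the RGD1 data set's own, at B3LYP-D3/TZVP; the set assigned each saddle point to its reaction with a trained classifier and reports no path followed from any of them at a DFT level; bond orders and charges are ours, at B3LYP-D3(BJ)/def2-SVP on the data set's geometries.

B: Which member, then?

A: On the two barriers: the blind forecast that the amino member would have the lower barrier holds: the barrier in electronic energy at B3LYP-D3/TZVP in the gas phase (above the reactant as the data set optimised it on its own) for the methyl member, 86.2 kcal/mol, is higher than that for the amino member, 83.9 kcal/mol.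

B: And the gap between them?

A: The calculation gives it directly: the barrier in electronic energy at B3LYP-D3/TZVP in the gas phase (above the reactant as the data set optimised it on its own) of the amino member lies 2.3 kcal/mol below that of the methyl member. On its size: the blind forecast of 3.0 kcal/mol for the gap by which the amino member would lie below the other, both barriers taken in electronic energy at B3LYP-D3/TZVP in the gas phase (above the reactant as the data set optimised it on its own), came out 0.7 kcal/mol too large, which counts as a hit.

B: Now the two saddle points. The changed group is on N3. I would ask about C8-N3.

A: A word on the measures: charges are IAO charges and bond orders are Wiberg bond orders in the IAO basis, at B3LYP-D3(BJ)/def2-SVP on the data set's geometries. For that bond, the share of its change in bond order that C8-N3 has made at the transition state of the amino member, 67%, is larger than that at the transition state of the methyl member, 59%.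

B: And inside each member?

A: The calculation finds that at the transition state of the methyl member, C8-O6 is less advanced than C8-N3, and at the transition state of the methyl member, C2-O6 is less advanced than C8-N3. Likewise at the transition state of the amino member, C8-N3 is further along than C8-O6, and at the transition state of the amino member, C8-N3 is further along than C2-O6.

B: What of C2-O6, across the ring?

A: There the share of its change in bond order that C2-O6 has made at the transition state of the amino member, 20%, is smaller than that at the transition state of the methyl member, 28%.

B: The charges on the atoms of the breaking bond?

A: On the nitrogen, the charge on N3 at the transition state of the methyl member, -0.37 e, is more negative than that at the transition state of the amino member, -0.29 e. On the migrating carbon, the charge on C8 at the transition state of the methyl member, -0.19 e, is more positive than that at the transition state of the amino member, -0.23 e.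

B: What is left of the ring?

A: The calculation finds that the two members are about the same in the share of its change in bond order that C8-O6 has made, the charge on C2 and the charge on O6, all at the transition state. As for position, the transition state is central in both members.

B: And the product sides?

A: Methoxyamine `CON` in both, with `CN=C=N` or `N=C=NN` beside it. The calculation finds that the reaction energy in electronic energy at B3LYP-D3/TZVP in the gas phase (between the molecules of the two sides, each as the data set optimised it on its own) for the methyl member, 25.7 kcal/mol, is lower than that for the amino member, 30.7 kcal/mol.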